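Start with `O=[N+]([O-])c1ccc(/[CH:7]=[CH:6]\[O:4][CH2:5][CH:3]=[CH2:2])cc1`, read along its chain. C7 carries a benzene ring with a nitro group para to the chain, and C7 is double-bonded to C6. C6 carries a hydrogen and O4. O4 links C6 to the methylene carbon C5, and C5 is joined to C3, which is double-bonded to the terminal methylene carbon C2. O4 thus stands between an aryl-bearing double bond and an allyl group, and the atoms C7, C6, O4, C5, C3 and C2 make an unbranched chain of six.

What has to happen to that chain? The drawn change is `O=[N+]([O-])c1ccc(/[CH:7]=[CH:6]\[O:4][CH2:5][CH:3]=[CH2:2])cc1>>O=[N+]([O-])c1ccc([C@H:7]([CH2:2][CH:3]=[CH2:5])[CH:6]=[O:4])cc1`. The two ends of the chain meet: C7-C2 forms. At the centre, O4-C5 breaks. C6-O4 rises to a double bond and C7-C6 drops to a single bond, which leaves an aldehyde group on C7. On the other side, C5-C3 rises to a double bond and C3-C2 drops to a single bond, which leaves a terminal alkene with C5 as its methylene end. C7 now bears a hydrogen, the ring, the aldehyde group and the allyl chain.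

Is there only one way through this change? The calculation holds two paths, and they make and break the same bonds. They go by name: boat and chair. On both, the reacting atoms form a ring of six atoms at the transition state. On the boat path these lie roughly as in the boat form of cyclohexane, on the chair path roughly as in its chair form. Three questions stay open. How far have the changing bonds come at each transition state? How high is each barrier? And what sets the two transition states apart?

Take the boat transition state. Progress along a bond needs a measure: bond orders are Wiberg bond orders in the IAO basis and charges are IAO charges, at B3LYP-D3(BJ)/def2-SVP. Judged by the bond that breaks, O4-C5 stands at 68% of its change in bond order at the boat transition state. Turning to the chair transition state, O4-C5 stands at 61% of its change in bond order at the chair transition state. And where along the path does each saddle point stand? The transition state is central in both paths.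

Now the energies. Here the level is ωB97M-V/def2-TZVP//B3LYP-D3(BJ)/def2-SVP in the gas phase, energies are told in electronic energy and a barrier is measured from the reactant at its lowest located minimum, save where something else is named. Each path has its barrier, and from the boat path to the chair path the barrier in electronic energy above the reactant at its lowest located minimum at ωB97M-V/def2-TZVP//B3LYP-D3(BJ)/def2-SVP in the gas phase goes down by 4.7 kcal/mol, from 36.9 kcal/mol to 32.2 kcal/mol. The chair path is favoured over the boat path, of the paths computed.

Does the end of the path tell the two apart? Both paths arrive at `C=CC[C@H](C=O)c1ccc([N+](=O)[O-])cc1`, and the reaction energy in electronic energy between the reactant and the product, each at its lowest located minimum at ωB97M-V/def2-TZVP//B3LYP-D3(BJ)/def2-SVP in the gas phase on the boat path, -14.1 kcal/mol, and that on the chair path, -14.1 kcal/mol, are about the same.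

What then differs at the saddle points? Take the bond that breaks. The share of its change in bond order that O4-C5 has made at the chair transition state, 61%, is smaller than that at the boat transition state, 68%.

How do the forming bond and the breaking bond stand to each other on each path? At the boat transition state, C7-C2 is less advanced than O4-C5, and at the chair transition state, C7-C2 is less advanced than O4-C5.

And the forming bond's own share, with the charges on the atoms at the ends of the two bonds? The two paths are about the same in the share of its change in bond order that C7-C2 has made, the charge on C7, the charge on O4, the charge on C5 and the charge on C2, all at the transition state.

Beside the gap stands a second pair of barriers, and the barrier in electronic energy above the reactant at its lowest located minimum at B3LYP-D3(BJ)/def2-SVP in the gas phase on the chair path, 26.5 kcal/mol, is lower than that on the boat path, 30.0 kcal/mol.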